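Trust nothing yet; read the structures. At the reactant end of the path stand two separate molecules, `C[c:3]1[n:1][n:4][cH:8][n:7][n:11]1` and `O=[N+]([O-])[CH:2]=[CH2:6]`, and the step as drawn runs `C[c:3]1[n:1][n:4][cH:8][n:7][n:11]1.O=[N+]([O-])[CH:2]=[CH2:6]>>C[C@@:3]12[N:1]=[N:4][C@@H:8]([N:7]=[N:11]1)[C@H:2]([N+](=O)[O-])[CH2:6]2`. The step drawn here, read from left to right, is a Diels-Alder reaction of an azine with an alkene.

The first partner is a six-membered ring of two carbons and four nitrogens, with one methyl group on it. Going round that ring by its labels gives C3, N1, N4, C8, N7, N11 and back to C3. C3 carries the methyl group and C8 carries a hydrogen, with two nitrogens between them on either side of the ring. In the second partner, C2 carries the nitro group, C6 is a methylene end, and a double bond joins the two.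

The drawing asks for two new carbon-carbon bonds: C3-C6 forms, and C8-C2 forms. C3 and C8 end up joined by three bridges of two atoms each: N1 and N4, N11 and N7, C6 and C2. In the drawn product C6-C2 drops to a single bond. N1-N4 rises to a double bond, and N11-N7 rises to a double bond too. C3-N1 drops to a single bond, and so do N4-C8, C3-N11 and N7-C8.

A drawing is a claim about the two ends; the path between them needs checking. Two conventions come along. What follows is electronic energy at B3LYP-D3(BJ)/def2-SVP in the gas phase wherever nothing else is named, with each barrier counted from the complex of the two partners. By bond order is meant the Wiberg bond order in the IAO basis.

How far apart do C3 and C6 stand, and C8 and C2? 3% into the stretch of the path in which the bonds change, the electronic energy at B3LYP-D3(BJ)/def2-SVP in the gas phase stands at 6.1 kcal/mol above the complex of the two partners; C3-C6 is 2.59 Å long (bond order 0.06), C8-C2 is 2.63 Å long (0.05).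

Where does the transition state lie? The transition state lies at 53% of the stretch of the path in which the bonds change. How far have the bond changes come there? Judged by how far the bond changes have come, the transition state is early. Which of C3-C6 and C8-C2 has come further at that point? C3-C6 and C8-C2 are about equally far along at the transition state. And how high is that point? The calculation gives a barrier of 16.8 kcal/mol in electronic energy above the complex of the two partners at B3LYP-D3(BJ)/def2-SVP in the gas phase. Beside it stands a barrier of 19.3 kcal/mol in electronic energy above the complex of the two partners at ωB97M-V/def2-TZVP//B3LYP-D3(BJ)/def2-SVP in the gas phase.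

Do C3-C6 and C8-C2 change together, or one after the other? Along the path C3-C6 and C8-C2 change together. At what share of the stretch does each reach half of its change? C3-C6 reaches half of its change at 59% of the stretch of the path in which the bonds change, and C8-C2 reaches half of its change at 61% of that stretch.

Look once more at C3-C6 and C8-C2: how long are they at the close of the stretch? 100% into the stretch of the path in which the bonds change, the electronic energy at B3LYP-D3(BJ)/def2-SVP in the gas phase stands at 12.0 kcal/mol below the complex of the two partners; C3-C6 is 1.64 Å long (bond order 0.89), C8-C2 is 1.65 Å long (0.88). The point at 100% of that stretch is not the path's end: its energy stands 3.9 kcal/mol above the minimum at the product end of the path. The step has a -15.9 kcal/mol reaction energy in electronic energy between the minima at the two ends of the path at B3LYP-D3(BJ)/def2-SVP in the gas phase.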